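What does this step change, atom by atom, and what can its calculated numbers tell me about a further step of its class?

In `CC(C)(C)/[CH:4]=[CH:7]\[CH2:8][O:9][C:1](C(F)(F)F)=[NH:3]>>CC(C)(C)[C@H:4]([CH:7]=[CH2:8])[NH:3][C:1](C(F)(F)F)=[O:9]`, a tert-butyl group sits on C4 and a trifluoromethyl group on C1, while C4 and C7 carry one hydrogen each and C8 carries two.

As drawn, from left to right, this step is a [3,3]-sigmatropic rearrangement of an allylic imidate to an amide (the Overman type).

On the left stands the imidate: N3, with one hydrogen, is double-bonded to C1, and C1 is joined through O9 to the methylene carbon C8. C8 is joined to C7, and C7 is double-bonded to C4, with the tert-butyl group and C8 drawn cis across that double bond. On the right stands the amide, with C1 as its carbonyl carbon and N3 as its nitrogen. C4 there bears four different groups: hydrogen, tert-butyl, N3 and a terminal vinyl group made up of C7 and C8, and the drawing gives it one definite configuration. The new bond on the product side is N3-C4, and the bond that is gone is O9-C8. N3-C1 drops to a single bond, and C1-O9 rises to a double bond. C7-C4 drops to a single bond, and C8-C7 rises to a double bond.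

Reaction energies are differences between the reactant and the product, each at its lowest located minimum; both levels are run on one set of geometries, from B3LYP-D3(BJ)/def2-SVP; all energies are electronic energies in the gas phase.

The reaction energy of this step is -21.3 kcal/mol at B3LYP-D3(BJ)/def2-SVP, -19.9 kcal/mol at B3LYP-D3(BJ)/def2-TZVP, a shift of +1.4 kcal/mol.

For this class (279 counted steps), the median shift is +1.6 kcal/mol, with eight of ten between +0.6 kcal/mol and +2.5 kcal/mol; this step, one of those counted, lies inside that span.

For a further step of this class, the reaction energy at B3LYP-D3(BJ)/def2-TZVP is estimated as the one at B3LYP-D3(BJ)/def2-SVP plus 1.6 kcal/mol, allowing 1.0 kcal/mol, as far as that span reaches from the median; the margin tells how well the one level can stand in for the other in this class, not how accurate either is.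

This step by the rule: -21.3 kcal/mol plus 1.6 kcal/mol comes to -19.7 kcal/mol; the calculation at B3LYP-D3(BJ)/def2-TZVP has -19.9 kcal/mol; the difference, 0.2 kcal/mol, is inside the margin.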